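In `C/[N:6]=[C:8](\c1ccncc1)[O:4][C:5](C)=O>>C[N:6]([C:8](c1ccncc1)=[O:4])[C:5](C)=O`, the bond N6-C5 has to be made and the bond O4-C5 has to be broken. The step drawn here, read from left to right, is a Mumm rearrangement. The reactant is built around C8, a carbon that carries three groups: a pyridine ring, the oxygen O4 and the nitrogen N6, to which it is doubly bonded. N6 bears a methyl group and no further substituent. O4 links C8 to C5, the carbonyl carbon of an acetyl group, so the acetyl group stands on oxygen in the reactant. C5 bears a methyl group and its own carbonyl oxygen, and both stay in place on C5 through the step. The reacting atoms lie along one chain, N6, C8, O4, C5, so the acetyl group passes from O4 to N6 within a single molecule, and no second molecule enters the step. The pyridine ring is joined to C8 through the carbon opposite its ring nitrogen, and that ring nitrogen is the only other nitrogen in the molecule; as drawn, the ring takes no part in the bond changes. As C5 passes to N6, C8-N6 drops to a single bond and C8-O4 rises to a double bond. The product `C[C:5](=O)[N:6](C)[C:8](=[O:4])c1ccncc1` is an imide: two carbonyl groups, one at C8 and one at C5, stand on N6, which also keeps its methyl group. Geometries from B3LYP-D3(BJ)/def2-SVP; on them electronic energies in the gas phase, barriers from the reactant at its lowest located minimum. This step's barrier reads 17.4 kcal/mol at B3LYP/def2-SVP and 17.4 kcal/mol at B3LYP-D3(BJ)/def2-SVP, a move by 0.0 kcal/mol. Among the 52 steps of its class computed alike the median move is -0.9 kcal/mol; between -1.8 kcal/mol and +0.3 kcal/mol lie eight of ten: this step lies inside that span. For a next step of this class computed alike: add the class's median to the barrier at B3LYP/def2-SVP and allow for 1.2 kcal/mol: in eight of ten or more of these steps the sum lay that near the barrier at B3LYP-D3(BJ)/def2-SVP. This step's own sum, 16.5 kcal/mol, misses its barrier at B3LYP-D3(BJ)/def2-SVP by 0.9 kcal/mol: within the allowance; with nothing added the two barriers lie 0.0 kcal/mol apart; this step is one of the 52 steps counted.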